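Question: for the ring expansion `O[C:3]1([NH:1][N:4]=[CH2:2])C[CH2:6]1>>O[C-:3]1C[CH2:6][CH2:2][N:4]=[NH+:1]1`, what would a reader of the structures alone forecast for the barrier and the transition state, and what does the calculation give?

The forecaster thought at once of a ring expansion, in which a three-membered ring would open into a six-membered one. The drawn structures show the frame of it. In the reactant `O[C:3]1([NH:1][N:4]=[CH2:2])C[CH2:6]1`, C3 carries the hydroxyl group and N1, and it sits in a three-membered ring with C6. N1 is bonded to N4, and N4 carries the methylene carbon C2 by a double bond. In the product `O[C-:3]1C[CH2:6][CH2:2][N:4]=[NH+:1]1`, one six-membered ring holds C3, C6, C2, N4 and N1, with a formal negative charge on C3 and a formal positive charge on N1. Between the two pictures C3-C6 breaks and C6-C2 forms.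

The forecaster reasoned that opening the carbon-carbon bond of the small ring would be the demanding part. It thought that the hydroxyl group on C3 would help only weakly. A shift of a carbon of this kind was thought to be costly in itself, and the forecaster argued that the growing separation of charge would add to the cost. The barrier was guessed on those two grounds. The forecaster assumed that the charge-separated product should be high in energy. It pictured C6 roughly between its old partner C3 and its new partner C2, and it expected the forming bond to be the shorter of the two at the saddle point. The position of the transition state was guessed as central.

The RGD1 data set reports no path followed from this saddle point at a DFT level; it assigned the saddle point to this reaction with a trained classifier. The saddle point and the energies are the set's: electronic energies at B3LYP-D3/TZVP in the gas phase, each side as the set optimised it. Ours, at B3LYP-D3(BJ)/def2-SVP on the set's geometries, are the bond orders (Wiberg, IAO basis) and the IAO charges.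

The geometry comes before the energies. The saddle point, in which the reacting atoms form a ring of five atoms, shows 2.48 Å for C6-C2 and 2.19 Å for C3-C6 at the transition state. The bond orders belonging to these distances are a C6-C2 bond order of 0.35 and a C3-C6 bond order of 0.38. On the share of each bond's change: C6-C2 has made 35% of its change in bond order, and C3-C6 has made 61% of its change in bond order. On the pair as a whole: on average the two forming and breaking bonds stand at 48% of their change in bond order. The two neighbouring bonds of the five-atom ring show a C3-N1 bond order of 1.27 and a C2-N4 bond order of 1.59. The charges the calculation gives are a charge of 0.28 e on C3, a charge of -0.44 e on C6 and a charge of -0.18 e on C2.

Now the energies. For the forward step the calculation gives a barrier above the reactant that comes to 50.9 kcal/mol. Between the two sides it gives a -4.5 kcal/mol reaction energy. For the back reaction it gives a reverse barrier of 55.4 kcal/mol above the product. At this level the product, which the forecaster expected to be high in energy, instead lies below the reactant.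

The verdicts come item by item. On the energy: the blind forecast of 42.0 kcal/mol for the barrier was 8.9 kcal/mol too low. On the forming bond: the blind forecast of 2.05 Å for C6-C2 at the transition state was 0.43 Å too short. On the breaking bond: the forecast of 2.25 Å for C3-C6 was 0.06 Å too long, which counts as a hit. On the position of the saddle point: the blind forecast that the transition state would be central holds: this is a central transition state.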